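In `[N-:4]=[N+:8]=[O:1].C[C:2](C)=[CH:7]C=O>>C[C:2]1(C)[O:1][N:8]=[N:4][C@H:7]1C=O` the bonds to make are O1-C2 and N4-C7, O1-N8 and C2-C7 each drop to a single bond, and no bond is cut outright. As drawn, from left to right, this step is a 1,3-dipolar cycloaddition of nitrous oxide to an alkene.

Start with nitrous oxide. It is a chain of three atoms with N8 in the middle, N4 at one end and O1 at the other, and it is drawn with a double bond on each side of N8. The formal charges are plus on N8 and minus on N4, with O1 uncharged, so the molecule is neutral overall. Both ends of the chain are reacting atoms, and N8 stays between them.

Now the alkene. It has five carbons and one oxygen, and its double bond is C2-C7. C2 carries two methyl groups and has no hydrogen. C7 carries one hydrogen and a formyl group, whose carbon is joined directly to C7. None of the bonds in the formyl group or the methyl groups changes as drawn.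

The pairing in the drawing is fixed by the labels. O1 goes to C2, the carbon with the two methyl groups, and N4 goes to C7, the carbon with the formyl group. Each end of the chain therefore meets one end of the alkene. At the saddle point the reacting atoms form a ring of five atoms, and the carbonyl of the formyl group there is s-cis to the reacting C2-C7 double bond.

What is new in the product is a five-membered ring running O1, N8, N4, C7, C2 and back to O1. The formal charges are gone, N4-N8 is drawn as a double bond here as it was in the reactant, and C7 is now a stereocentre drawn with one configuration.

B3LYP-D3(BJ)/def2-SVP for energies, geometries and harmonic frequencies alike, ideal gases at 298.15 K and 1 atm each; in this class two molecules meet at the saddle point, and barriers count from the separated molecules. The Gibbs free energy of activation is the electronic barrier plus the changes in zero-point energy and thermal enthalpy, plus the entropy term, which is minus the temperature times the change in entropy. 24.4 kcal/mol in electronic energy, 36.4 kcal/mol in free energy: a correction of +12.0 kcal/mol. The entropy term alone comes to +12.0 kcal/mol: at the saddle point two molecules move as one unit, and free motion has turned into vibration. In the 76 reactions counted for this class the median correction is +12.0 kcal/mol, four in five from +11.7 kcal/mol to +12.3 kcal/mol; here it lies inside that range. Among these reactions a correction of +12.0 kcal/mol brought the electronic barrier to the one in free energy, within a margin of 0.3 kcal/mol, in at least four cases in five. Here: 36.4 kcal/mol by the sum, 36.4 kcal/mol by the calculation: 0.0 kcal/mol apart, inside the margin.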